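`C[Si](C)(C)[CH:3]=[N+:6]=[N-:9].N#CC[C:2]#[CH:5]>>C[Si](C)(C)[C@@H:3]1[N:6]=[N:9][CH:5]=[C:2]1CC#N`

`[CH2:3]=[N+:6]=[N-:9].N#CC[C:2]#[CH:5]>>N#CC[C:2]1=[CH:5][N:9]=[N:6][CH2:3]1`

Taken from left to right as drawn, each of the two reactions is a 1,3-dipolar cycloaddition of a diazo compound to an alkyne.

One group separates the two structures: the trimethylsilyl member carries a trimethylsilyl group on C3, and the hydrogen member carries a hydrogen atom in that position. The left-hand side of each reaction holds two separate molecules. One is the diazo compound, a chain of C3, N6 and N9 with a formal positive charge on N6 and a formal negative charge on N9. The other, common to both members, is an alkyne whose triple bond joins C2 and C5, with a cyanomethyl group on C2. The right-hand side holds one molecule, a five-membered ring of C3, N6, N9, C5 and C2 that bears no formal charges. Two bonds are new there: C3-C2 forms, and N9-C5 forms. No bond is lost outright. C3-N6 drops to a single bond, and C2-C5, a triple bond on the left-hand side, is drawn double on the right-hand side. The changed group stands on C3 on both sides, directly on an atom whose bonds change. In the ring, C3 lies between N6 and C2; there the trimethylsilyl member's C3 bears the silyl group and one hydrogen atom, and the hydrogen member's C3 bears two hydrogen atoms.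

A difference of 1.0 kcal/mol or less is too close to call; above that, the lower reaction energy is the more negative or less positive one; structures are not part of the comparison: reactants and products are those optimised at B3LYP-D3(BJ)/def2-SVP for both levels; right-hand side less left-hand side, taken between the separate, relaxed molecules of the two sides: that is either member's reaction energy; gas phase and electronic energy are common to the four reaction energies. The trimethylsilyl member has a reaction energy of -54.4 kcal/mol at M06-2X/def2-TZVP, the hydrogen member one of -53.6 kcal/mol; neither is named as the lower, since 0.8 kcal/mol is too close to call. The reaction energies at ωB97M-V/def2-TZVP are -59.0 kcal/mol (the trimethylsilyl member) and -57.9 kcal/mol (the hydrogen member); the difference comes to 1.1 kcal/mol, and the lower value belongs to the trimethylsilyl member. Run the hydrogen member's reaction forwards and the trimethylsilyl member's backwards, on paper: the energy of that exchange is the hydrogen member's reaction energy less the trimethylsilyl member's. From M06-2X/def2-TZVP to ωB97M-V/def2-TZVP, -4.6 kcal/mol is the shift of the trimethylsilyl member's reaction energy and -4.3 kcal/mol that of the hydrogen member's; that takes the difference from +0.8 kcal/mol to +1.1 kcal/mol: a change of 0.3 kcal/mol. In this class, where 566 pairs of 491 reactions are counted, the median shift of a reaction energy is 5.2 kcal/mol in size, the median change of a difference 0.4 kcal/mol; eight in ten differences change by 0.7 kcal/mol or less; of 446 pairs with a lower member at M06-2X/def2-TZVP, that member is still the lower at ωB97M-V/def2-TZVP in 436, the other one in none, and the call is too close in 10; the pairs counted for the class include this pair. Looking ahead to the next pair of this class, estimate the difference at ωB97M-V/def2-TZVP by the one at M06-2X/def2-TZVP; eight times out of ten the two lie within 0.7 kcal/mol; the lower member stays the lower in 436 of 446 pairs that can be ranked; for a single reaction energy the median shift is 5.2 kcal/mol: at least twice a difference's 0.4 kcal/mol; the accuracy of either level is not what these counts test. For this pair the rule is off by 0.3 kcal/mol, a miss within the 0.7 kcal/mol that covers eight pairs in ten; at M06-2X/def2-TZVP no lower member can be named, while at ωB97M-V/def2-TZVP the trimethylsilyl member lies lower.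

How often such an estimate holds was counted on some computed cases of the class; for further cases it may hold less often.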